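Bonds to sort out in `C[C:10](=[O:9])[CH:8]=[C:6]=[O:2].C[C:1](CC(F)F)=[O:7]>>C[C:10]1=[CH:8][C:6](=[O:2])[O:7][C@@:1](C)(CC(F)F)[O:9]1`: O9-C1 and C6-O7 have to be made, and no bond is lost outright. As drawn, from left to right, this step is a [4+2] cycloaddition of an alpha-oxoketene with a carbonyl compound to a 1,3-dioxin-4-one.

Start with the oxoketene, `C[C:10](=[O:9])[CH:8]=[C:6]=[O:2]`, and read it as a short chain: a methyl group on C10, C10 double-bonded to O9 and singly bonded to C8, C8 carrying one hydrogen and double-bonded to C6, and C6 double-bonded to O2. Note for later: the four chain atoms that end up in the ring are O9, C10, C8 and C6, and O2 stays outside as a terminal oxygen. The other molecule, `C[C:1](=[O:7])CC(F)F`, is a ketone: C1 is double-bonded to O7 and carries a methyl group and a methylene that leads on to a difluoromethyl group. Its two reacting atoms are C1 and O7.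

Now the changes. O9 bonds to C1 and C6 bonds to O7, and these two new single bonds close the ring. C10-C8 rises to a double bond. O9-C10 drops to a single bond, C8-C6 drops to a single bond, and C1-O7 drops to a single bond. C6-O2 is drawn as a double bond on both sides of the arrow.

The product, `C[C:10]1=[CH:8][C:6](=[O:2])[O:7][C@@:1](C)(CC(F)F)[O:9]1`, has a new six-membered ring made of O9, C10, C8, C6, O7 and C1. C1 now bears two ring oxygens, the methyl group and the fluorinated side chain, and is drawn with one configuration. C6 is now the carbonyl carbon of a cyclic ester.

Gas phase, electronic energies, barriers from the complex of the two partners; the geometries come from B3LYP-D3(BJ)/def2-SVP. From the separated molecules this step's barrier at B3LYP/def2-SVP reads 2.8 kcal/mol; they first bind to a complex 4.6 kcal/mol below them, and from that complex the barriers here are counted. The depth of the complex is no sharp number here: in a double-zeta basis close partners borrow each other's basis functions, and that lowers both the complex and the transition state by a few kcal/mol against the separated molecules. Between B3LYP/def2-SVP and B3LYP-D3(BJ)/def2-SVP this step's barrier moves by -1.3 kcal/mol: from 7.4 kcal/mol to 6.1 kcal/mol. Eight of ten of the 248 steps of its class computed alike show a move between -1.7 kcal/mol and +1.4 kcal/mol, with a median of -0.7 kcal/mol: this step lies inside that span. What to allow for on a next step of this class computed alike: 2.1 kcal/mol around the barrier at B3LYP/def2-SVP with the class's median added, as in eight of ten or more of these steps. On this step itself 7.4 kcal/mol with the median added gives 6.7 kcal/mol, 0.6 kcal/mol from the 6.1 kcal/mol at B3LYP-D3(BJ)/def2-SVP: within that allowance; with nothing added the two barriers lie 1.3 kcal/mol apart; this step is one of the 248 steps counted.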